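`C[CH2:1][O:3][N:9]=[C:2]=N`

I start with the bonds. C1-N9 forms. C1-O3 breaks. That is the whole change in connectivity as drawn: the ethyl group leaves the oxygen and lands on the neighbouring nitrogen.

Let me look at the reactant, `C[CH2:1][O:3][N:9]=[C:2]=N`. C1 is the methylene carbon of the ethyl group. It is bonded to O3. O3 is bonded to N9. N9 carries a double bond to C2, and C2 carries a second double bond to the terminal nitrogen. C1 and N9 are both attached to O3, so the carbon moves from one atom to the atom next door.

Now the product, `C[CH2:1][N:9]([C:2]#[NH+])[O-:3]`. C1 sits on N9. O3 stays on N9 and has a formal negative charge. C2 is drawn with a single bond to N9 and a triple bond to the terminal nitrogen, which has the formal positive charge. The product is drawn with separated charges; the reactant is drawn neutral throughout.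

I commit to that picture and move to energies. One convention before any number: energies are given in electronic energy at B3LYP-D3(BJ)/def2-SVP in the gas phase, unless something else is named, and a barrier is counted from the minimum at the reactant end of the path.

How high is the saddle point above the reactant minimum? At the level that found the geometries, I get a barrier of 78.5 kcal/mol in electronic energy above the minimum at the reactant end of the path at B3LYP-D3(BJ)/def2-SVP in the gas phase. Where does the product minimum lie? On the same footing the step has a reaction energy in electronic energy between the minima at the two ends of the path at B3LYP-D3(BJ)/def2-SVP in the gas phase that comes to 20.1 kcal/mol.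

Next question: what does the number look like with the dispersion term taken out, on the same structures? That single point yields a barrier of 79.3 kcal/mol in electronic energy above the minimum at the reactant end of the path at B3LYP/def2-SVP//B3LYP-D3(BJ)/def2-SVP in the gas phase. Stated as a shift, at B3LYP-D3(BJ)/def2-SVP, in electronic energy, the D3(BJ) dispersion term moves the barrier, counted from the minimum at the reactant end of the path, by 0.8 kcal/mol, which counts as about the same.

Then the remaining level, again as a single point on the same structures. What does it make of this saddle point? The calculation finds a barrier of 79.3 kcal/mol in electronic energy above the minimum at the reactant end of the path at ωB97M-V/def2-TZVP//B3LYP-D3(BJ)/def2-SVP in the gas phase. For the two ends of the path it returns a reaction energy in electronic energy between the minima at the two ends of the path at ωB97M-V/def2-TZVP//B3LYP-D3(BJ)/def2-SVP in the gas phase that comes to 22.6 kcal/mol. Against the level of the geometries, in electronic energy in the gas phase, the change from B3LYP-D3(BJ)/def2-SVP to ωB97M-V/def2-TZVP//B3LYP-D3(BJ)/def2-SVP moves the barrier, counted from the minimum at the reactant end of the path, by 0.8 kcal/mol, which counts as about the same.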